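Let us begin with what the drawing gives us. For the acetyl member we write `C/[N+:9]([CH2-:7])=[CH:8]\[C:3](C)=O.CC[C:6]#[C:5]C>>CC[C:6]1=[C:5](C)[CH2:7][N:9](C)[C@@H:8]1[C:3](C)=O`, and for the ethyl member `CC/[CH:8]=[N+:9](\C)[CH2-:7].CC[C:6]#[C:5]C>>CC[C@H:8]1[N:9](C)[CH2:7][C:5](C)=[C:6]1CC`. In both, N9 carries a methyl group and stands between C7, a methylene end, and C8. In both, the alkyne is the same: C5 carries a methyl group and C6 an ethyl group. We see two new bonds, C8-C6 and C7-C5, and a five-membered ring closes with C6-C5 drawn double in it, while C8-N9 drops from a double to a single bond. The one change sits on C8, an atom that gains a bond: it carries an acetyl group in one member and an ethyl group in the other.

What should that change do? The forecaster reasoned that the acetyl group would pull electron density out of the azomethine ylide and leave it less nucleophilic toward a plain alkyne. It expected the acetyl group to stabilise the starting ylide as well, by delocalising its negative charge onto oxygen, and that delocalisation would be partly lost on the way to the transition state. The forecaster thought that the ethyl group would leave the ylide electron-rich and reactive. It concluded that the ethyl member should have the lower barrier.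

The setting, unless another is named: electronic energy, ωB97M-V/def2-TZVP//B3LYP-D3(BJ)/def2-SVP, the gas phase, with a barrier measured from the separated molecules. On the order of the two barriers, the blind forecast that the ethyl member would have the lower barrier holds: the barrier in electronic energy above the separated molecules at ωB97M-V/def2-TZVP//B3LYP-D3(BJ)/def2-SVP in the gas phase for the ethyl member, 0.8 kcal/mol, is lower than that for the acetyl member, 7.5 kcal/mol. As for the size of the gap, the blind forecast of 3.0 kcal/mol for the gap by which the ethyl member would lie below the other, both barriers taken in electronic energy above the separated molecules at ωB97M-V/def2-TZVP//B3LYP-D3(BJ)/def2-SVP in the gas phase, came out 3.7 kcal/mol too small.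

Setting the two members side by side in the calculation, the barrier in electronic energy above the separated molecules at ωB97M-V/def2-TZVP//B3LYP-D3(BJ)/def2-SVP in the gas phase of the ethyl member lies 6.7 kcal/mol below that of the acetyl member. For comparison, the barrier in electronic energy above the separated molecules at B3LYP-D3(BJ)/def2-SVP in the gas phase for the acetyl member, 4.3 kcal/mol, is higher than that for the ethyl member, -1.4 kcal/mol.

Now we look at the two transition states. The charges are IAO charges and the bond orders are of Wiberg's kind, in the IAO basis, at B3LYP-D3(BJ)/def2-SVP. The transition state is early in both members, and the mean share of their change in bond order that the two forming bonds have made at the transition state of the acetyl member, 25%, is larger than that at the transition state of the ethyl member, 18%. How evenly do C8-C6 and C7-C5 change? For the ethyl member, at the transition state of the ethyl member, C7-C5 and C8-C6 are about equally far along. Across the pair, the synchronicity at the transition state of the acetyl member, 0.82, is smaller than that at the transition state of the ethyl member, 0.97. Where does each path end? At the closed ring, the reaction energy in electronic energy between the separate, relaxed molecules of the two sides at ωB97M-V/def2-TZVP//B3LYP-D3(BJ)/def2-SVP in the gas phase for the ethyl member, -90.9 kcal/mol, is lower than that for the acetyl member, -74.2 kcal/mol.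

Back at the transition states, we take the reacting carbons one at a time. The change stands on C8. At that atom, the charge on C8 at the transition state of the ethyl member, -0.15 e, is more positive than that at the transition state of the acetyl member, -0.19 e. The bond from C8 reaches C6 of the alkyne, and there the charge on C6 at the transition state of the acetyl member, -0.07 e, is more positive than that at the transition state of the ethyl member, -0.11 e. The other new bond runs from C7 to C5, and at its alkyne end the charge on C5 at the transition state of the acetyl member, -0.09 e, and that at the transition state of the ethyl member, -0.08 e, are about the same. That leaves the methylene end, where the charge on C7 at the transition state of the ethyl member, -0.33 e, is more negative than that at the transition state of the acetyl member, -0.20 e.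

Does the charge on C7 go along with the barrier here?

In this pair the lower barrier in electronic energy above the separated molecules at ωB97M-V/def2-TZVP//B3LYP-D3(BJ)/def2-SVP in the gas phase goes with the more negative charge on C7 at the transition state.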